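`C/[N+:8]([O-:3])=[CH:2]/c1cccs1.C[C:4]#[C:7]C=O`

Two bonds have to be made, C2-C7 and O3-C4, in the reaction as drawn: `C/[N+:8]([O-:3])=[CH:2]/c1cccs1.C[C:4]#[C:7]C=O>>C[N:8]1[O:3][C:4](C)=[C:7](C=O)[C@@H:2]1c1cccs1`. A sceptic checks the drawing atom by atom and takes no label on faith. On the left, N8 carries the positive charge, a methyl group and O3, and O3 carries the negative charge. N8 is double-bonded to C2, and C2 bears the thiophene ring. In the other partner, C4 and C7 share the triple bond; C4 holds a methyl group and C7 holds the aldehyde group. So O3 has to reach the carbon with the methyl group, and C2 the carbon with the aldehyde group. Nothing is drawn as breaking outright: C2-N8 drops to a single bond, and C7-C4, triple on the left, is double on the right. N8 and O3 stay joined. The product holds a five-membered ring. Walking round it, N8 is bonded to O3, O3 to C4, C4 to C7, C7 to C2 and C2 back to N8.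

The step drawn here, read from left to right, is a 1,3-dipolar cycloaddition of a nitrone to an alkyne.

Terms come first: unless something else is named, barriers are counted from the complex of the two partners and given in electronic energy, in the gas phase, at B3LYP-D3(BJ)/def2-SVP. Likewise, bond orders are Wiberg bond orders in the IAO basis.

Where do C2 and C7, and O3 and C4, stand on the climb? At 25% of the stretch of the path in which the bonds change, the electronic energy at B3LYP-D3(BJ)/def2-SVP in the gas phase is 18.7 kcal/mol above the complex of the two partners, with C2-C7 at 2.47 Å (bond order 0.15), O3-C4 at 2.00 Å (0.31).

How high is the barrier that these atoms have to pass? The calculation arrives at a barrier that comes to 20.7 kcal/mol in electronic energy above the complex of the two partners at B3LYP-D3(BJ)/def2-SVP in the gas phase. Beside it stands a barrier that comes to 20.5 kcal/mol in electronic energy above the complex of the two partners at ωB97M-V/def2-TZVP//B3LYP-D3(BJ)/def2-SVP in the gas phase.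

Where on the way does the transition state lie? 34% of the stretch of the path in which the bonds change lies before the transition state. How far have the forming bonds come there? The two forming bonds have made 35% of their change in bond order at the transition state, on average: by that measure (under 40% early, over 60% late) it is early; where it lies on the way, in per cent of the stretch, is another measure. The path runs in one stage.

The drawing demanded a bond between C2 and C7 and another between O3 and C4, and a sceptic wants to see both. How close do these atoms stand on the far side of the barrier? At 99% of the stretch of the path in which the bonds change, the electronic energy at B3LYP-D3(BJ)/def2-SVP in the gas phase is 20.8 kcal/mol below the complex of the two partners, with C2-C7 at 1.53 Å (bond order 0.94), O3-C4 at 1.38 Å (1.04).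

From the point at 99% of that stretch the energy has 16.0 kcal/mol yet to fall to the minimum at the product end of the path. The calculation closes with a reaction energy of -36.8 kcal/mol in electronic energy between the minima at the two ends of the path at B3LYP-D3(BJ)/def2-SVP in the gas phase.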